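Start with what sits on the reacting atoms, as the drawing has them: `CC(C)(C)[NH2+:5][BH3-:7].C[CH:3]=[O:8]>>CC(C)(C)[NH:5][BH2:7].C[CH2:3][OH:8]`. On the left, N5 carries a tert-butyl group, H5 and one other hydrogen, and it is joined to B7. B7 carries H7 and two other hydrogens. The drawing puts a formal plus charge on N5 and a formal minus charge on B7. The second molecule on the left is `C[CH:3]=[O:8]`. Its C3 carries a methyl group and one hydrogen and is doubly joined to O8, and O8 has no other neighbour. As drawn, from left to right, this step is a transfer of two hydrogens from an amine borane to a carbonyl group.

The amine borane `[BH3-:7][NH2+:5]C(C)(C)C` supplies both hydrogens that move, one from nitrogen and one from boron. The atoms that give them up, N5 and B7, are neighbours. The atoms that take them, C3 and O8, are neighbours as well. Two bonds form and two bonds break. H5-N5 breaks and H5-O8 forms, which carries H5 from nitrogen to oxygen. B7-H7 breaks and H7-C3 forms, which carries H7 from boron to carbon. C3-O8 drops to a single bond.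

The right side of the drawing holds two molecules. In `C[CH2:3][OH:8]`, C3 carries the methyl group, its original hydrogen, the former H7 and O8, and O8 carries the former H5. In `[BH2:7][NH:5]C(C)(C)C`, N5 still carries the tert-butyl group and one hydrogen, B7 still carries two hydrogens, and the two atoms remain joined to each other. The formal charges of the left side are absent from the drawing on the right. The tert-butyl group and the methyl group have no bond on the list of changes, yet each stands directly on a reacting atom: the tert-butyl group on N5, the methyl group on C3. B7 and O8 bear no carbon group of their own from start to end, apart from the bond that joins O8 to C3.

At B3LYP-D3(BJ)/def2-SVP in the gas phase: electronic energies, counted from the complex of the two partners; a bond's progress is the share made of its change in Wiberg bond order between the path's two ends. 11.1 kcal/mol is the barrier, -14.1 kcal/mol the reaction energy. The saddle point has H5-O8 at 1.36 Å (bond order 0.30), H7-C3 at 1.37 Å (bond order 0.45), H5-N5 at 1.15 Å (bond order 0.59) and B7-H7 at 1.38 Å (bond order 0.49). 39%: so far, on the mean, the four forming and breaking bonds have come at the saddle point; over 97 steps of the class, computed alike, the median is 38%, and the middle eight tenths run from 35% to 41%: this step lies inside that span. Halved at the median of their reaction energies, -15.3 kcal/mol, these steps show a median of 38% at the saddle points of the more downhill half and of 39% in the other half: within a point of each other: in this class the two halves do not part; this step is of the less downhill half. From class to class: of the 87 classes computed alike, the third whose median reaction energies are the most downhill (-107.9 kcal/mol to -31.5 kcal/mol) has its classes' saddle points at a median of 27%, the middle third 39%, the third at the uphill end (-9.5 kcal/mol to +39.7 kcal/mol) 51%; this step's class, at -15.3 kcal/mol, is of the middle third; for related steps textbooks know this direction, the more downhill the earlier the saddle point, as the Hammond postulate. A next step of this step's class has 3 points to allow for around the class's median: eight of ten or more of its steps keep within that.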